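Which bonds have to be made and broken to get from the two molecules on the left of `C[C:8]#[N+:7][O-:3].COC(=O)[C:2]#[C:1]C(F)(F)F>>COC(=O)[c:2]1[o:3][n:7][c:8](C)[c:1]1C(F)(F)F` to the one on the right?

Two bonds have to be made, C8-C1 and O3-C2.

As drawn, from left to right, this step is a 1,3-dipolar cycloaddition of a nitrile oxide to an alkyne.

Let us take the molecules one at a time. One partner on the left is acetonitrile oxide: a methyl group stands on C8, C8 is triply bonded to N7, and N7 is singly bonded to O3. N7 carries a formal positive charge and O3 a formal negative charge. The other partner is an alkyne, with C1 and C2 joined by a triple bond. C1 bears a trifluoromethyl group, and C2 bears a methyl ester group.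

On the right stands a single molecule, an isoxazole. Its ring has five atoms, and it runs from O3 to N7, to C8, to C1, to C2 and back to O3. The formal charges of the left side are absent here. Nothing has to be broken outright, because every pair of atoms bonded on the left is still bonded on the right. With its bonds drawn localised, the ring has C8-N7 and C1-C2 as double bonds.

A reaction energy is the difference between the separate, relaxed molecules of the two sides; both levels are run on one set of geometries, from B3LYP-D3(BJ)/def2-SVP; the comparison is of electronic energies in the gas phase.

This step's reaction energy is -85.1 kcal/mol at M06-2X/def2-TZVP and -89.6 kcal/mol at ωB97M-V/def2-TZVP: the reaction energy shifts by -4.5 kcal/mol.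

Within the class, over 231 counted steps, the shift has a median of -4.8 kcal/mol, eight of ten from -5.4 kcal/mol to -3.9 kcal/mol; among those counted, this step lies inside that span.

For a further step of this class, its reaction energy at M06-2X/def2-TZVP less 4.8 kcal/mol stands for the one at ωB97M-V/def2-TZVP, give or take 0.9 kcal/mol, that span's farthest reach from its median; the margin is on the shift between the two levels alone, not on how accurate either level is.

On this step: -85.1 kcal/mol less 4.8 kcal/mol gives -89.9 kcal/mol; the calculation at ωB97M-V/def2-TZVP has -89.6 kcal/mol, a gap of 0.3 kcal/mol, inside the margin.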